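`CC(C)[C:8]#[N+:6][O-:4].C/[CH:7]=[CH:5]/Br`

Note to self, groups at the reacting atoms as drawn: C8 carries an isopropyl group, C7 a methyl group and one hydrogen, C5 a bromine and one hydrogen. The step: `CC(C)[C:8]#[N+:6][O-:4].C/[CH:7]=[CH:5]/Br>>CC(C)[C:8]1=[N:6][O:4][C@H:5](Br)[C@H:7]1C`. As drawn, from left to right, this step is a 1,3-dipolar cycloaddition of a nitrile oxide to an alkene.

On the left stand two molecules. The nitrile oxide `CC(C)[C:8]#[N+:6][O-:4]` has C8 triple-bonded to N6, a formal plus charge on N6, and O4 on N6 with a formal minus charge. The alkene `C/[CH:7]=[CH:5]/Br` has the methyl group and the bromine drawn trans across the C7-C5 double bond. On the right stands one molecule, `CC(C)[C:8]1=[N:6][O:4][C@H:5](Br)[C@H:7]1C`, a five-membered ring of C8, N6, O4, C5 and C7 with no formal charges. Two bonds are new: C8-C7 forms between the nitrile oxide carbon and the methyl-bearing alkene carbon, and O4-C5 forms between the oxygen and the bromine-bearing carbon. No bond is gone outright. C7-C5 drops to a single bond, and C8-N6 is drawn double in the ring, where it was triple. C5 and C7 are ring carbons now, both drawn with a defined configuration: bromine and hydrogen on C5 beside O4, methyl and hydrogen on C7 beside C8.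

One set of geometries, optimised at B3LYP-D3(BJ)/def2-SVP, serves both levels; the energies are electronic, in the gas phase; by reaction energy is meant the difference between the separate, relaxed molecules of the two sides. This step's reaction energy reads -47.4 kcal/mol at M06-2X/def2-TZVP and -51.7 kcal/mol at ωB97M-V/def2-TZVP: a shift of -4.3 kcal/mol. Over 1,539 counted steps of this class, the same change of level shifts the reaction energy by -4.3 kcal/mol in the median, by -5.1 kcal/mol to -3.3 kcal/mol in eight of ten; this step is among those counted and lies inside that span. On a further step of the class, its reaction energy at M06-2X/def2-TZVP less 4.3 kcal/mol stands for the one at ωB97M-V/def2-TZVP, give or take 1.0 kcal/mol (how far the span above reaches from its median); it is the shift's spread that the margin measures: how near either level comes to the true value is another matter. On this step -47.4 kcal/mol less 4.3 kcal/mol gives -51.7 kcal/mol, which is the value computed at ωB97M-V/def2-TZVP to the tenth.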